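I start from the drawing: `[cH:8]1[cH:11][cH:5][n:2][n:10][cH:1]1.COC[C:9](C(=O)OC)=[CH2:4]>>COC[C@:9]1(C(=O)OC)[C@H:1]2[CH:8]=[CH:11][C@H:5]([N:2]=[N:10]2)[CH2:4]1`. In the six-membered ring, C1 and C5 each hold one hydrogen. C1 stands next to N10 and C5 stands next to N2. C8 and C11 link C1 and C5 on the other side of the ring. On the alkene, C9 holds the ester group and the methoxymethyl group. C4 is a methylene end with no other group.

I read the changes off the two sides. C5-C4 forms. C1-C9 forms. C4-C9 drops to a single bond. N2-N10 rises to a double bond, and so does C8-C11. The product has three bridges between C1 and C5: C9 and C4, then C8 and C11, then N10 and N2.

The step drawn here, read from left to right, is a Diels-Alder reaction of an azine with an alkene.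

What would one expect from these structures? The forecaster reasoned that both partners were electron-poor and that the orbital match would be weak. It reasoned that giving up the ring's sextet would add to the cost. The forecaster expected a barrier above that of an ordinary diene with an acrylate. It expected a late transition state, with both new bonds already advanced. The forecaster argued that C4 would be the more exposed and more reactive end of the alkene. So C5-C4 was expected to change before C1-C9. The forecaster expected no intermediate, and it pictured one continuous stage through a single transition state.

I turn to the calculation. Energies are given in electronic energy at B3LYP-D3(BJ)/def2-SVP in the gas phase, unless something else is named, and a barrier is counted from the complex of the two partners. The bond orders are of Wiberg's kind, in the IAO basis and the charges are IAO charges.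

I watch C5-C4 and C1-C9 on the climb, and at 27% of the stretch of the path in which the bonds change the electronic energy at B3LYP-D3(BJ)/def2-SVP in the gas phase is 19.1 kcal/mol above the complex of the two partners, with C5-C4 at 2.28 Å (bond order 0.19), C1-C9 at 2.49 Å (0.12).

Where does the transition state lie? The transition state comes at 52% of the stretch of the path in which the bonds change. The blind forecast that the transition state would be late does not hold: judged by how far the bond changes have come at the transition state, 44% on average (under 40% early, over 60% late), the transition state is central; the per cent of the stretch says where it lies on the way, which is another measure.

How high is the barrier? The calculation gives a barrier in electronic energy above the complex of the two partners at ωB97M-V/def2-TZVP//B3LYP-D3(BJ)/def2-SVP in the gas phase that comes to 27.3 kcal/mol. Beside it stands a barrier in electronic energy above the complex of the two partners at B3LYP-D3(BJ)/def2-SVP in the gas phase that comes to 25.8 kcal/mol. The blind forecast of 30.0 kcal/mol for the barrier in electronic energy above the complex of the two partners at B3LYP-D3(BJ)/def2-SVP in the gas phase came out 4.2 kcal/mol too high.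

Do C5-C4 and C1-C9 change together or one after the other? C5-C4 reaches half of its change at 50% of the stretch of the path in which the bonds change. C1-C9 reaches half of its change at 63% of that stretch. The blind forecast that C5-C4 would change before C1-C9 along the path has the numbers leaning in its favour: they put C5-C4 ahead, though not by enough on every measure for a firm call.

On the shape of the path: the forecast that the path would run in one stage holds: the path has a single stage.

I return to C5-C4 and C1-C9, and at 95% of the stretch of the path in which the bonds change the electronic energy at B3LYP-D3(BJ)/def2-SVP in the gas phase is 6.8 kcal/mol above the complex of the two partners, with C5-C4 at 1.59 Å (bond order 0.92), C1-C9 at 1.78 Å (0.81).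

The point at 95% of that stretch is not the path's end: its energy stands 7.9 kcal/mol above the minimum at the product end of the path. The whole step has a reaction energy in electronic energy between the minima at the two ends of the path at B3LYP-D3(BJ)/def2-SVP in the gas phase that comes to -1.1 kcal/mol. For steps of this kind the more reliable ωB97M-V/def2-TZVP puts the reaction energy about 6 kcal/mol lower than B3LYP-D3(BJ)/def2-SVP does, which would make it about -7 kcal/mol for this step.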